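`CC(C)(C(F)(F)F)[c:5]1[n:9][s:4][c:1](=O)[o:3]1`

Let us start with what is on the board. Our five-membered ring runs C5, N9, S4, C1, O3 and back to C5. C5 carries a quaternary carbon with two methyl groups and a trifluoromethyl group, and C1 carries the exocyclic carbonyl oxygen. Here is the step we want to talk through: `CC(C)(C(F)(F)F)[c:5]1[n:9][s:4][c:1](=O)[o:3]1>>CC(C)(C(F)(F)F)[C:5]#[N+:9][S-:4].O=[C:1]=[O:3]`. The step drawn here, read from left to right, is a loss of carbon dioxide from a 1,3,4-oxathiazol-2-one to a nitrile sulfide. As drawn, two bonds break, C5-O3 and S4-C1, and C1 leaves with O3 and its carbonyl oxygen.

Before any energy, let us walk through how a forecaster reasoned from these drawings. The forecaster reasoned that both bonds would break in concert. The forecaster argued that the departing carbon dioxide should pull the saddle point toward the product side. The forecaster judged that little stabilisation would be lost on opening the ring. It reasoned that the substituent on C5 should have a small effect, since a saturated carbon stands between its trifluoromethyl group and the ring. It expected a sluggish step, since two sigma bonds must go at once and the nitrile sulfide should be a high-energy product. For the overall energy, the forecaster thought that the stability of carbon dioxide would be largely offset by a weakly bound nitrile sulfide. It expected the step to cost a little energy overall, with the trifluoromethyl-bearing substituent adding slightly to that cost.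

How high is the climb, then? We need our convention first: here the level is ωB97M-V/def2-TZVP//B3LYP-D3(BJ)/def2-SVP in the gas phase, energies are told in electronic energy and a barrier is measured from the reactant at its lowest located minimum, save where something else is named. For this ring the calculation gives a barrier of 41.2 kcal/mol at ωB97M-V/def2-TZVP//B3LYP-D3(BJ)/def2-SVP in the gas phase, in electronic energy, above the reactant at its lowest located minimum. The blind forecast of 33.0 kcal/mol for the barrier in electronic energy above the reactant at its lowest located minimum at ωB97M-V/def2-TZVP//B3LYP-D3(BJ)/def2-SVP in the gas phase lies 8.2 kcal/mol under the calculated value.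

From where do we count? The minimum at the reactant end of the path is a starting point of its own. That zero gives a barrier of 40.1 kcal/mol at ωB97M-V/def2-TZVP//B3LYP-D3(BJ)/def2-SVP in the gas phase, in electronic energy, above the minimum at the reactant end of the path.

Now we hold the structures still and change the method. Level after level on the same structures (the saddle point and the minima on both sides, from B3LYP-D3(BJ)/def2-SVP), the barrier in electronic energy above the reactant at its lowest located minimum in the gas phase reads 34.7 kcal/mol at B3LYP-D3(BJ)/def2-SVP, 38.3 kcal/mol at ωB97X-D/6-311+G(d,p), 40.8 kcal/mol at ωB97X-D/def2-SVP, 40.6 kcal/mol at ωB97X-D/def2-TZVP and 41.2 kcal/mol at ωB97M-V/def2-TZVP. We can read each rung of that ladder as a shift. For the diffuse basis, set against B3LYP-D3(BJ)/def2-SVP, ωB97X-D/6-311+G(d,p)//B3LYP-D3(BJ)/def2-SVP raises the barrier, counted from the reactant at its lowest located minimum, by 3.6 kcal/mol; both barriers are in electronic energy in the gas phase. Next on the board, set against B3LYP-D3(BJ)/def2-SVP, ωB97X-D/def2-SVP//B3LYP-D3(BJ)/def2-SVP raises the barrier, counted from the reactant at its lowest located minimum, by 6.1 kcal/mol; both barriers are in electronic energy in the gas phase. Then we write down that set against B3LYP-D3(BJ)/def2-SVP, ωB97X-D/def2-TZVP//B3LYP-D3(BJ)/def2-SVP raises the barrier, counted from the reactant at its lowest located minimum, by 5.9 kcal/mol; both barriers are in electronic energy in the gas phase.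

Solvent comes last. With the polar continuum, at B3LYP-D3(BJ)/def2-SVP, in electronic energy, a conductor-like polarizable continuum model of acetonitrile in place of the gas phase moves the barrier, counted from the reactant at its lowest located minimum, by 0.6 kcal/mol: the two values count as about the same. Its partner on the board says that at B3LYP-D3(BJ)/def2-SVP, in electronic energy, the SMD (solvation model based on density) continuum model of acetonitrile in place of the gas phase moves the barrier, counted from the reactant at its lowest located minimum, by 0.8 kcal/mol: the two values count as about the same. We ask the same of toluene, and at B3LYP-D3(BJ)/def2-SVP, in electronic energy, a conductor-like polarizable continuum model of toluene in place of the gas phase moves the barrier, counted from the reactant at its lowest located minimum, by 0.3 kcal/mol: the two values count as about the same. Our final entry here is that at B3LYP-D3(BJ)/def2-SVP, in electronic energy, the SMD (solvation model based on density) continuum model of toluene in place of the gas phase moves the barrier, counted from the reactant at its lowest located minimum, by 0.4 kcal/mol: the two values count as about the same.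

Where does the step lead? The path ends at a reaction energy of 16.9 kcal/mol at ωB97M-V/def2-TZVP//B3LYP-D3(BJ)/def2-SVP in the gas phase, in electronic energy, between the minima at the two ends of the path. The geometry's own method gives a reaction energy of 8.4 kcal/mol at B3LYP-D3(BJ)/def2-SVP in the gas phase, in electronic energy, between the minima at the two ends of the path. The relaxed fragments give a reaction energy of 22.8 kcal/mol at ωB97M-V/def2-TZVP//B3LYP-D3(BJ)/def2-SVP in the gas phase, in electronic energy, between the separate, relaxed molecules of the two sides. The blind forecast of 6.0 kcal/mol for the reaction energy in electronic energy between the separate, relaxed molecules of the two sides at ωB97M-V/def2-TZVP//B3LYP-D3(BJ)/def2-SVP in the gas phase lies 16.8 kcal/mol under the calculated value.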